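How do these two molecules become one ring, which atoms join, and how high is the barrier on the way?

Let us take it slowly and start at the reactant end, where every bond is as drawn: `CC(=O)/[CH:2]=[N+:7](\C)[CH2-:4].C/[CH:1]=[CH:5]\C(F)(F)F>>CC(=O)[C@H:2]1[N:7](C)[CH2:4][C@@H:5](C(F)(F)F)[C@H:1]1C`. As drawn, from left to right, this step is a 1,3-dipolar cycloaddition of an azomethine ylide to an alkene.

Read the left-hand partner, `[CH2-:4]/[N+:7](C)=[CH:2]/C(C)=O`, atom by atom. C2 carries a hydrogen and the carbonyl group, and it is double-bonded to N7. N7 carries a methyl group and a formal positive charge. N7 is also bonded to C4, a methylene end with a formal negative charge. The three atoms C2, N7 and C4 thus make a chain with a carbon at each end.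

The other partner, `C/[CH:1]=[CH:5]\C(F)(F)F`, is an alkene. C1 bears a methyl group, C5 bears the trifluoromethyl group, and a double bond joins C1 and C5.

Now turn to the right-hand side. The product, `CC(=O)[C@@H:2]1[C@H:1](C)[C@H:5](C(F)(F)F)[CH2:4][N:7]1C`, holds a five-membered ring with one nitrogen in it. Two new bonds close that ring: C2-C1 forms and C4-C5 forms. C1-C5 drops to a single bond, and so does C2-N7. The carbon with the methyl group, C1, is therefore joined to the carbon with the carbonyl group, C2, and the carbon with the trifluoromethyl group, C5, is joined to the methylene end, C4. The transition state on the path told here is endo, with the carbonyl group s-cis to the reacting C2-N7 double bond.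

Two conventions are needed for what comes next. Unless the sentence names something else, read every energy as electronic energy at B3LYP-D3(BJ)/def2-SVP in the gas phase and every barrier as measured from the complex of the two partners. Bond orders are Wiberg bond orders in the IAO basis.

Keep your eye on the pairs C2 and C1, and C4 and C5: at 25% of the stretch of the path in which the bonds change, the electronic energy at B3LYP-D3(BJ)/def2-SVP in the gas phase is 5.4 kcal/mol above the complex of the two partners, with C2-C1 at 2.59 Å (bond order 0.16), C4-C5 at 2.52 Å (0.16).

Where does the transition state lie? The transition state is reached at 40% of the stretch of the path in which the bonds change.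

How high is that point? The climb comes out as a barrier of 6.6 kcal/mol at B3LYP-D3(BJ)/def2-SVP in the gas phase, in electronic energy, above the complex of the two partners. Right beside it stands a barrier of 8.2 kcal/mol at ωB97M-V/def2-TZVP//B3LYP-D3(BJ)/def2-SVP in the gas phase, in electronic energy, above the complex of the two partners.

How far have the bond changes come there? Judged by how far the bond changes have come at the transition state, 28% on average (under 40% early, over 60% late), the transition state is early; the per cent of the stretch says where it lies on the way, which is another measure. Along the path the bonds change in one stage.

Past the transition state, stay with the atoms C2, C1, C4 and C5: at 73% of the stretch of the path in which the bonds change, the electronic energy at B3LYP-D3(BJ)/def2-SVP in the gas phase is 6.6 kcal/mol below the complex of the two partners, with C2-C1 at 2.07 Å (bond order 0.65), C4-C5 at 1.89 Å (0.75).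

At 73% of that stretch the path is not yet at its end: the energy there lies 29.9 kcal/mol above the minimum at the product end of the path. The step carries a -36.5 kcal/mol reaction energy at B3LYP-D3(BJ)/def2-SVP in the gas phase, in electronic energy, between the minima at the two ends of the path. For steps of this kind the more reliable ωB97M-V/def2-TZVP puts the reaction energy about 9 kcal/mol lower than B3LYP-D3(BJ)/def2-SVP does, which would make it about -46 kcal/mol for this step.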